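The opening thought comes from the drawing alone: `C#[C:7][C:2](C)=O.C[CH2:5]C>>C[C:2](=O)[CH:5](C)C.C#[CH:7]`. The forecaster thought of a trade. It pictured the ethynyl group on the ketone carbon exchanged for an isopropyl group delivered by propane. The hydrogen of propane would move over to the alkyne carbon in the same event.

Now I read the drawing for myself. Partner A is `C[CH2:5]C`, which bears C5 and H5, and partner B is `C#[C:7][C:2](C)=O`, which bears C2 and C7. I list the changes. C5-H5 breaks. C2-C7 breaks. C5-C2 forms. H5-C7 forms. That makes two bonds lost and two new ones. C2 is the carbonyl carbon, bonded to oxygen and to a methyl group. C7 is the inner alkyne carbon. C5 is the middle carbon of propane, and H5 sits on it. The reacting atoms form a ring of four atoms at the transition state.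

I hold back every number and retell the reasoning. The forecaster reasoned that no catalyst, initiator or lone pair was there to stage the exchange. It argued that the ring of four atoms would force poor overlap for the moving hydrogen. It thought the carbonyl group would give the partly bonded C2 only modest help. The forecaster concluded that this should be a very costly thermal step. It guessed one figure for the barrier.

The forecaster reasoned that the energy of the exchange would be roughly balanced. It argued that the strong new alkyne carbon-hydrogen bond would be offset by the loss of the strong bond between C2 and the alkyne carbon. From that balance the transition state was expected to sit midway. Both breaking bonds should be stretched and both forming bonds should be partly made. The hydrogen should be shared about evenly between C5 and C7. It guessed a length for C2-C7 and a length for H5-C7.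

Now the calculation, item by item. I take the carbon-carbon bond that must go. The path opens with C2-C7 at 1.46 Å at the reactant end of the path. Next comes C2-C7 at 2.11 Å at the transition state. The forecast of 2.15 Å for C2-C7 is 0.04 Å longer than the calculated value and counts as a hit.

Now the moving hydrogen and its new partner. The path ends with H5-C7 at 1.08 Å at the product end of the path. Set beside it stands H5-C7 at 1.51 Å at the transition state. The forecast of 1.45 Å for H5-C7 is 0.06 Å shorter than the calculated value and counts as a hit. Two bonds remain at this geometry. The optimised structure has C5-H5 at 1.35 Å and C5-C2 at 2.03 Å.

Geometry is done. I commit to the energies. The level is ωB97M-V/def2-TZVP//B3LYP-D3(BJ)/def2-SVP in the gas phase and the energies are given in electronic energy, unless something else is named; a barrier is counted from the complex of the two partners. I start with the two ends of the path. The exchange carries a -2.5 kcal/mol reaction energy in electronic energy between the minima at the two ends of the path at ωB97M-V/def2-TZVP//B3LYP-D3(BJ)/def2-SVP in the gas phase. Now the cost of reaching the transition state. I split it between the partners. The electronic distortion energy of partner A at B3LYP-D3(BJ)/def2-SVP in the gas phase, 26.1 kcal/mol, is smaller than that of partner B, 59.5 kcal/mol. The 26.1 kcal/mol of electronic energy to distort partner A, the 59.5 kcal/mol of electronic energy to distort partner B and the electronic interaction energy of -6.1 kcal/mol between them add up to the barrier of 79.5 kcal/mol in electronic energy above the separated molecules at B3LYP-D3(BJ)/def2-SVP in the gas phase. The climb I care about comes out as a barrier in electronic energy above the complex of the two partners at ωB97M-V/def2-TZVP//B3LYP-D3(BJ)/def2-SVP in the gas phase that comes to 84.5 kcal/mol. The blind forecast of 75.0 kcal/mol for the barrier in electronic energy above the complex of the two partners at ωB97M-V/def2-TZVP//B3LYP-D3(BJ)/def2-SVP in the gas phase lies 9.5 kcal/mol under the calculated value.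

Next the frontier orbitals, partner by partner. Partner A has the HOMO of partner A at -8.9 eV at B3LYP-D3(BJ)/def2-SVP and the LUMO of partner A at 1.6 eV at B3LYP-D3(BJ)/def2-SVP. Partner B has the HOMO of partner B at -7.4 eV at B3LYP-D3(BJ)/def2-SVP and the LUMO of partner B at -1.8 eV at B3LYP-D3(BJ)/def2-SVP. The gap from the HOMO of partner B to the LUMO of partner A at B3LYP-D3(BJ)/def2-SVP, 9.0 eV, is larger than the gap from the HOMO of partner A to the LUMO of partner B at B3LYP-D3(BJ)/def2-SVP, 7.1 eV.

By bond order is meant the Wiberg bond order in the IAO basis, by charge the IAO charge, at B3LYP-D3(BJ)/def2-SVP. With that settled, which way does charge go? Partner A has given up 0.24 e of charge at the transition state, and partner B has taken up 0.24 e of charge at the transition state.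

My last question: how far has each bond come? I take the forming pair. The bond order of C5-C2 at the transition state, 0.37, is larger than that of H5-C7, 0.28. Then the breaking pair. The bond order of C5-H5 at the transition state, 0.35, and that of C2-C7, 0.30, are about the same. I turn the bond orders into progress, bond by bond. H5-C7 has covered 30% of the way to its product bond order at the transition state, and C5-C2 has covered 38% of the way to its product bond order. For the breaking pair, C5-H5 has covered 64% of the way to its product bond order, and C2-C7 has covered 71% of the way to its product bond order. The four forming and breaking bonds have made 51% of their change in bond order on average. The blind forecast that the transition state would be central holds: this is a central transition state.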